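Which bonds does this step make and lose, and where does it stand in its class? In `C[C:6]([N+](=O)[O-])=[CH2:1]`, C6 carries a nitro group and a methyl group and is doubly bonded to C1, a methylene end. In `[CH:2]#[N+:7][CH2-:3]`, N7 bears a formal positive charge and is triply bonded to C2, which carries one hydrogen, while C3 is a methylene carbon with a formal negative charge, bonded to the other side of N7. The product side is one molecule, `C[C@:6]1([N+](=O)[O-])[CH2:3][N:7]=[CH:2][CH2:1]1`. The step drawn here, read from left to right, is a 1,3-dipolar cycloaddition of a nitrile ylide to an alkene.

C2-C1 is a new bond and C3-C6 is a new bond, and these two join the molecules into a five-membered ring of C1, C2, N7, C3 and C6. No bond is gone outright. C1-C6 drops to a single bond. The triple bond at N7 stands as a double bond to C2 in the product, and N7 and C3 carry no formal charge there. C6 holds the nitro group, the methyl group, C1 and C3, and it is drawn with a defined configuration.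

Each reaction energy is taken between the separate, relaxed molecules of the two sides; all energies are electronic energies in the gas phase; both levels are run on one set of geometries, from B3LYP-D3(BJ)/def2-SVP. The reaction energy of this step is -64.7 kcal/mol at B3LYP/def2-SVP, -71.1 kcal/mol at B3LYP-D3(BJ)/def2-SVP; that is a shift of -6.4 kcal/mol. In this class, with 262 steps counted, the median shift is -7.4 kcal/mol and eight of ten fall between -9.0 kcal/mol and -6.1 kcal/mol; among those counted, this step lies inside that span. On a further step of the class, take 7.4 kcal/mol off the value at B3LYP/def2-SVP, and the result estimates that step's reaction energy at B3LYP-D3(BJ)/def2-SVP; 1.6 kcal/mol is the margin, as far as that span reaches from the median; the margin is on the shift between the two levels alone, not on how accurate either level is. This step by the rule: -64.7 kcal/mol less 7.4 kcal/mol comes to -72.1 kcal/mol; at B3LYP-D3(BJ)/def2-SVP the calculation gives -71.1 kcal/mol; the two values lie 1.0 kcal/mol apart, inside the margin.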